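The reaction as drawn is `C1OCCC(Cn2c(nc3cc(SCC)[c:8](cc23)[Cl:2])Cc2ccc(cc2)OCC)C1.[n-:4]1cccn1>>C(c1n(CC2CCOCC2)c2c(cc([c:8](c2)-[n:4]2cccn2)SCC)n1)c1ccc(cc1)OCC.[Cl-:2]`. In the substrate, C8 is a carbon of the benzene ring fused to the imidazole ring, and it carries Cl2. One ring neighbour of C8 bears the ethylthio group, and the other bears a hydrogen. The pyrazolide is a five-membered ring with two adjacent nitrogens. Its formal negative charge stands on N4. The change drawn is an attack by an anion at an aromatic carbon that carries a halogen. Between the two sides C8-N4 forms and C8-Cl2 breaks, and in the products N4 is bonded to C8 and chloride is a separate anion.

One saddle point can carry several numbers, each of them a barrier. How high is it in bare electronic energy? What becomes of that figure in free energy? And from which zero is the count taken?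

To fix the terms, gas-phase electronic energy is meant, measured from the separate molecules, where nothing else is named. The neural network potential OrbMol v2 provided structures and energies. The substrate and the pyrazolide face a barrier of 4.9 kcal/mol, in electronic energy, above the separated molecules. The path began from a single initial conformer.

The next kind of energy on hand is free energy. The treatment of low modes after Grimme gives each vibration an entropy between that of a harmonic oscillator and that of a free rotor, the softer the vibration the closer to the rotor, while zero-point energy and enthalpy stay harmonic. The substrate and the pyrazolide then face a barrier of 17.9 kcal/mol, in free energy (low modes after Grimme, at 298 K and 1 atm), above the isolated molecules. The barrier counted from the separate molecules grows by 13.0 kcal/mol as free energy takes the place of electronic energy.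

Two partners offer two zeros: the molecules apart, and the pair they form. The second zero gives a barrier of 33.9 kcal/mol, in electronic energy, above the partners' complex. Counting from the complex of both partners instead of the separate molecules adds 29.0 kcal/mol to the electronic barrier. In free energy the second zero gives a barrier of 32.9 kcal/mol, in free energy, above the complex of both partners.

What of the products? The step has a reaction energy of -20.5 kcal/mol, in electronic energy, from one end of the path to the other, with the products together as one complex (a count from the complex of the reactants, not from the separated molecules). The potential approximates ωB97M-V/def2-TZVPD. A fit to DFT on related steps lowered the energy of the saddle point by three tenths of a kcal/mol.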